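`[CH:7]#[N+:3][S-:5].N#CC/[N:2]=[CH:9]/c1ccccc1>>N#CC[N:2]1[CH:7]=[N:3][S:5][C@H:9]1c1ccccc1`

`[CH:7]#[N+:3][S-:5].FC(F)(F)/[N:2]=[CH:9]/c1ccccc1>>FC(F)(F)[N:2]1[CH:7]=[N:3][S:5][C@H:9]1c1ccccc1`

The two reactions shown share their class: either one, taken from left to right as drawn, is a 1,3-dipolar cycloaddition of a nitrile sulfide to an imine.

The one change between the two drawings is the group on N2: a cyanomethyl group in the cyanomethyl member, a trifluoromethyl group in the trifluoromethyl member. Everything else on the page is common to both, so I can read the two reactions as one. The left-hand side holds two separate molecules. One is the nitrile sulfide, a chain of C7, N3 and S5, with a hydrogen on C7, a triple bond between C7 and N3, a formal plus charge on N3 and a formal minus charge on S5. The other is the imine, with a double bond between N2 and C9, and with a phenyl ring and a hydrogen on C9. The right-hand side holds a single molecule with a five-membered ring. That ring runs from N2 to C7, on to N3, S5 and C9, and back to N2.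

Two bonds form: C7-N2 and S5-C9. Nothing comes apart completely: C7-N3, a triple bond on the left, is a double bond on the right, and N2-C9 drops to a single bond. The formal charges on N3 and S5 are gone. The varied group sits directly on N2, one of the atoms whose bonds change: on the imine nitrogen on the left, and on a ring nitrogen on the right.

Which member has the lower, that is the more negative, reaction energy is said only for differences above 1.0 kcal/mol; both reaction energies are defined alike: the difference between the separate, relaxed molecules of the two sides, with the left-hand side subtracted; the level B3LYP-D3(BJ)/def2-SVP and electronic energy are common to the four reaction energies; structures are not part of the comparison: reactants and products are the gas-phase ones in both media.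

In the gas phase the reaction energy of the cyanomethyl member is -41.2 kcal/mol and that of the trifluoromethyl member -38.8 kcal/mol, so that the cyanomethyl member lies 2.4 kcal/mol lower.

Taken in a conductor-like polarizable continuum model of toluene, the reaction energy is -40.6 kcal/mol in the cyanomethyl member's case and -36.9 kcal/mol in the trifluoromethyl member's: a difference of 3.7 kcal/mol, and the cyanomethyl member lies lower.

The trifluoromethyl member's reaction energy less the cyanomethyl member's equals the energy of an exchange on paper, in which the trifluoromethyl member's reaction runs forwards and the cyanomethyl member's backwards.

The step from the gas phase to the conductor-like model of toluene changes the reaction energy of the cyanomethyl member by +0.6 kcal/mol and that of the trifluoromethyl member by +1.9 kcal/mol; the difference between the two changes by 1.3 kcal/mol, from +2.4 kcal/mol to +3.7 kcal/mol.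

For this class the count runs over 71 pairs, which draw on 58 reactions: a reaction energy shifts by 1.3 kcal/mol in the median, a difference by 0.9 kcal/mol (sizes only); eight in ten differences change by 1.2 kcal/mol at most; a lower member is named in the gas phase in 54 pairs; in the conductor-like model of toluene that member stays lower in 52, gives way in 1, and the call is too close in 1; this pair is one of the pairs counted for the class.

If a further pair from the class is to be judged, no correction is applied: the difference in the gas phase is taken over in the conductor-like model of toluene, and eight times out of ten that misses by 1.2 kcal/mol or less; of the 54 ranked pairs the ranking survives in 52; single reaction energies are shifted more, but less than twice as much: 1.3 kcal/mol against 0.9 kcal/mol in the median; the 1.2 kcal/mol reflects how the differences scatter, not how accurate the continuum model is.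

This pair: a change of 1.3 kcal/mol in the difference, outside the 1.2 kcal/mol that covers eight pairs in ten; the ranking is the same both times: the cyanomethyl member lies lower in the gas phase and in the conductor-like model of toluene.

How often such an estimate holds was counted on some computed cases of the class; for further cases it may hold less often.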